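`COC/[C:5]([CH-:4][N+:8]#[C:9]C)=[N:1]\C`

One position varies in this series, the group on C5, and five groups are tried there: methoxymethyl, trifluoromethyl, (trimethylsilyl)methyl, (methoxycarbonyl)methyl and ethyl. What has to be known before any barrier can mean anything? The reacting skeleton, to begin with.

Take the methoxymethyl member, `C[C:9]#[N+:8][CH-:4]/[C:5](COC)=[N:1]/C`. It is an open chain. A methyl group stands on C9, and C9 is triply bonded to N8, which carries a positive formal charge. N8 is joined to C4, a carbon with one hydrogen and a negative formal charge. C4 is joined to C5, and C5 is doubly bonded to N1, which bears a second methyl group. Its reaction, `COC/[C:5]([CH-:4][N+:8]#[C:9]C)=[N:1]\C>>COC[c:5]1[cH:4][n:8][c:9](C)[n:1]1C`, joins the two ends of that chain. C9-N1 is the one new bond, and no bond breaks as drawn. C5-N1 drops to a single bond, C4-C5 rises to a double bond, and C9-N8 drops to a double bond. The product, `COC[c:5]1[cH:4][n:8][c:9](C)[n:1]1C`, holds a five-membered ring, and the formal charges on N8 and C4 are gone.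

All five members make these same changes. What, then, differs between them, and where does it sit? The varied group stands on C5, and C5 is bonded to N1, one of the two atoms of the new bond. As drawn, the groups fall into two sets. In four members a methylene carbon is attached to C5, and its next neighbour is what changes: the oxygen of a methoxy group in methoxymethyl, silicon in (trimethylsilyl)methyl, the ester carbon in (methoxycarbonyl)methyl, a methyl carbon in ethyl. In the trifluoromethyl member, the carbon on C5 bears three fluorine atoms and no hydrogen.

Does a change at this position alter the height of the barrier, and by how much? A number needs a convention behind it. Unless something else is named, an energy here is an electronic energy at ωB97M-V/def2-TZVP on geometries from B3LYP-D3(BJ)/def2-SVP in the gas phase, and a barrier is counted from the minimum at the reactant end of the path. With that settled, the ring closure can be put to the test. In rising order of the barrier in electronic energy above the minimum at the reactant end of the path at ωB97M-V/def2-TZVP//B3LYP-D3(BJ)/def2-SVP in the gas phase: the trifluoromethyl member, 0.7 kcal/mol, and the ethyl member, 1.0 kcal/mol, and the methoxymethyl member, 1.0 kcal/mol, and the (methoxycarbonyl)methyl member, 1.1 kcal/mol, and the (trimethylsilyl)methyl member, 1.1 kcal/mol, about the same. The barriers span a range of 0.4 kcal/mol between the lowest and the highest value of the barrier in electronic energy above the minimum at the reactant end of the path at ωB97M-V/def2-TZVP//B3LYP-D3(BJ)/def2-SVP in the gas phase in the series.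

What else changes from member to member? A careful reader takes one quantity at a time, and the energy between the two ends of the path is the obvious candidate. In rising order of the reaction energy in electronic energy between the minima at the two ends of the path at ωB97M-V/def2-TZVP//B3LYP-D3(BJ)/def2-SVP in the gas phase: the trifluoromethyl member, -71.4 kcal/mol; the (methoxycarbonyl)methyl member, -69.4 kcal/mol, and the ethyl member, -68.5 kcal/mol, about the same; the methoxymethyl member, -67.1 kcal/mol, and the (trimethylsilyl)methyl member, -66.7 kcal/mol, about the same.

A second candidate is the progress of the new bond at the saddle point. How far has C9-N1 come there in each member? That question needs a measure before it can be answered. By bond order is meant the Wiberg bond order in the IAO basis, at B3LYP-D3(BJ)/def2-SVP. C9-N1 has made 8% of its change in bond order at the transition state of the trifluoromethyl member, and C9-N1 has made 8% of its change in bond order at the transition state of the (trimethylsilyl)methyl member. Among the remaining members, C9-N1 has made 8% of its change in bond order at the transition state of the methoxymethyl member, C9-N1 has made 8% of its change in bond order at the transition state of the (methoxycarbonyl)methyl member, and C9-N1 has made 8% of its change in bond order at the transition state of the ethyl member.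

One check remains: where on the path does the saddle point lie in each member? The transition state is early in all five members.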